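`CC[C:4](=[O:6])/[CH:1]=[CH:7]\[O:2][C:9](C)=O`

An ethyl group sits on the ketone carbon C4, which carries O6 and is joined to C1. An acetyl group sits on the enol oxygen O2, which hangs from C7, and C1 and C7 each carry one hydrogen. The reaction as drawn is `CC[C:4](=[O:6])/[CH:1]=[CH:7]\[O:2][C:9](C)=O>>CC/[C:4]([O:6][C:9](C)=O)=[CH:1]/[CH:7]=[O:2]`.

What changes between the two sides? O6-C9 forms and O2-C9 breaks, so the acetyl group ends on O6. C4-C1 rises to a double bond and C7-O2 rises to a double bond, while O6-C4 and C1-C7 each drop to a single bond.

The step drawn here, read from left to right, is a 1,5-shift of an acyl group between the two oxygens of an enol ester of a 1,3-dicarbonyl compound.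

How hard should this be, judged from the structures alone? The forecaster reasoned that the geometry of the alkene would bring O6 within reach of C9 in a cyclic arrangement. It expected no charge separation to be needed. The forecaster mistakenly thought that conjugation of the ketone with the alkene would make O6 less nucleophilic, when in fact it pushes electron density onto that oxygen. The bending of the chain should add to the barrier, and the partial breaking of the acyl-oxygen bond should add as well.

And the balance of the two sides? Trading the ketone carbonyl for an aldehyde carbonyl should cost a little. The more substituted, conjugated alkene of the product should give some back.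

How high is the barrier, then? Unless something else is named, an energy here is an electronic energy at ωB97M-V/def2-TZVP on geometries from B3LYP-D3(BJ)/def2-SVP in the gas phase, and a barrier is counted from the reactant at its lowest located minimum. The calculation arrives at a barrier in electronic energy above the reactant at its lowest located minimum at ωB97M-V/def2-TZVP//B3LYP-D3(BJ)/def2-SVP in the gas phase that comes to 17.8 kcal/mol. The blind forecast of 28.0 kcal/mol for the barrier in electronic energy above the reactant at its lowest located minimum at ωB97M-V/def2-TZVP//B3LYP-D3(BJ)/def2-SVP in the gas phase was 10.2 kcal/mol too high.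

Does the number depend on where the count starts? The same saddle point also carries a barrier in electronic energy above the minimum at the reactant end of the path at ωB97M-V/def2-TZVP//B3LYP-D3(BJ)/def2-SVP in the gas phase that comes to 15.6 kcal/mol.

What do other levels make of the same geometries? On the geometries optimised at B3LYP-D3(BJ)/def2-SVP, the saddle point's and those of the minima on both sides, the barrier in electronic energy above the reactant at its lowest located minimum in the gas phase comes to 15.5 kcal/mol at B3LYP-D3(BJ)/def2-SVP, 19.9 kcal/mol at M06-2X/6-311+G(d,p), 20.5 kcal/mol at M06-2X/def2-TZVP, 16.2 kcal/mol at PBE0-D3(BJ)/def2-SVP and 17.8 kcal/mol at ωB97M-V/def2-TZVP. Taking the shifts one by one, set against B3LYP-D3(BJ)/def2-SVP, M06-2X/6-311+G(d,p)//B3LYP-D3(BJ)/def2-SVP raises the barrier, counted from the reactant at its lowest located minimum, by 4.4 kcal/mol, both in electronic energy in the gas phase. In the same comparison, set against B3LYP-D3(BJ)/def2-SVP, M06-2X/def2-TZVP//B3LYP-D3(BJ)/def2-SVP raises the barrier, counted from the reactant at its lowest located minimum, by 5.0 kcal/mol, both in electronic energy in the gas phase. For the remaining level, set against B3LYP-D3(BJ)/def2-SVP, PBE0-D3(BJ)/def2-SVP//B3LYP-D3(BJ)/def2-SVP moves the barrier, counted from the reactant at its lowest located minimum, by 0.7 kcal/mol, which counts as about the same, both in electronic energy in the gas phase.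

Where does the step lead? The path closes with a 0.9 kcal/mol reaction energy in electronic energy between the minima at the two ends of the path at ωB97M-V/def2-TZVP//B3LYP-D3(BJ)/def2-SVP in the gas phase. The geometry's own level gives a 0.3 kcal/mol reaction energy in electronic energy between the minima at the two ends of the path at B3LYP-D3(BJ)/def2-SVP in the gas phase. The step also comes with a 3.2 kcal/mol reaction energy in electronic energy between the separate, relaxed molecules of the two sides at ωB97M-V/def2-TZVP//B3LYP-D3(BJ)/def2-SVP in the gas phase. The blind forecast of 2.0 kcal/mol for the reaction energy in electronic energy between the separate, relaxed molecules of the two sides at ωB97M-V/def2-TZVP//B3LYP-D3(BJ)/def2-SVP in the gas phase was 1.2 kcal/mol too low, which counts as a hit.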